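The forecaster reasoned from the drawn step alone: `C/[C:3](N)=[C:4](/C)[NH:6]C[CH:5]=[O:1]>>C[C@:3]1(N)[C@@H:5]([O-:1])C[NH+:6]=[C:4]1C`. C3 carries an amino group and a methyl group and is double-bonded to C4. C4 carries a methyl group and N6, and a methylene group links N6 to the aldehyde carbon C5. In this step the new bond C3-C5 forms, N6-C4 rises to a double bond, and both C4-C3 and C5-O1 drop to a single bond. No hydrogen changes place. The product `CC1=[NH+]C[C@H]([O-])[C@]1(C)N` holds a five-membered ring, with a formal positive charge on nitrogen and a formal negative charge on oxygen.

The forecaster pictured C3 as the nucleophilic carbon of an enamine. It reasoned, mistakenly, that the amino group on C3 would enrich that carbon further; that group in fact donates π density to the far carbon, C4. The forecaster judged C5 to be polarised by O1. The forecaster argued that a charge-separated product would be poorly stabilised in the gas phase. It concluded that the saddle point should resemble the product and lie late on the path. The forming bond should then already be short. The forecaster reasoned that the short tether and the five-membered ring would keep the geometry favourable. It assumed that twisting the enamine out of conjugation would cost energy, and that the charge separation would cost more. The barrier was thought to come from a balance between these costs and the strong nucleophilicity assumed for C3.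

The height of the climb comes first. Barriers are counted from the minimum at the reactant end of the path; unless something else is named they are given in electronic energy, in the gas phase, at B3LYP-D3(BJ)/def2-SVP. For this ring closure the calculation gives a barrier of 24.7 kcal/mol in electronic energy above the minimum at the reactant end of the path at B3LYP-D3(BJ)/def2-SVP in the gas phase. The blind forecast of 18.0 kcal/mol for the barrier in electronic energy above the minimum at the reactant end of the path at B3LYP-D3(BJ)/def2-SVP in the gas phase lies 6.7 kcal/mol under the calculated value. The step as a whole comes with a 23.2 kcal/mol reaction energy in electronic energy between the minima at the two ends of the path at B3LYP-D3(BJ)/def2-SVP in the gas phase.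

Now the forming bond. The optimised structure has a C3-C5 distance of 1.89 Å at the transition state. The forecast of 1.95 Å for C3-C5 is 0.06 Å longer than the calculated value and counts as a hit. The ring closure ends at a C3-C5 distance of 1.66 Å at the product end of the path.

Charges and bond orders come next. Charges are IAO charges and bond orders are Wiberg bond orders in the IAO basis. The amino-bearing carbon goes from C3 with a charge of 0.09 e at the reactant end of the path to C3 with a charge of 0.03 e at the transition state. The aldehyde carbon goes from C5 with a charge of 0.25 e at the reactant end of the path to C5 with a charge of 0.18 e at the transition state. Two of the changing bonds appear as C3-C5 with a bond order of 0.52 and N6-C4 with a bond order of 1.42. The other two appear as C4-C3 with a bond order of 1.17 and C5-O1 with a bond order of 1.51. C3-C5 has covered 66% of the way to its product bond order. The blind forecast that the transition state would be late holds: the saddle point is late.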